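The ring of reacting atoms at the saddle point of `C[S:9][O:4][C@H:6](c1ccccn1)[C:5]#[CH:1]>>C[S@:9]([CH:1]=[C:5]=[CH:6]c1ccccn1)=[O:4]` has five members: S9, O4, C6, C5 and C1. In the reactant, S9 carries a methyl group and is singly bonded to O4. O4 is bonded to C6, which also bears a hydrogen, a pyridine ring attached through the carbon next to its nitrogen, and C5. C5 is triply bonded to the terminal carbon C1. In the product, S9 carries the methyl group, C1 and a double bond to O4, while C1, C5 and C6 form a chain of two cumulated double bonds. C1-S9 forms and C6-O4 breaks. C5-C6 rises to a double bond, and so does O4-S9, while C1-C5 is drawn double in place of triple. The drawn stereocentre moves from C6 to S9. As drawn, from left to right, this step is a [2,3]-sigmatropic rearrangement of a propargylic sulfenate to an allenyl sulfoxide.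

The saddle point and the minima on both sides were optimised at B3LYP-D3(BJ)/def2-SVP in the gas phase. How high does the saddle point lie above the reactant, and where does the product lie? How far do those numbers differ when other levels are applied as single points to these structures? In what follows, unless something else is named, barriers are counted from the reactant at its lowest located minimum and given in electronic energy, in the gas phase, at B3LYP-D3(BJ)/def2-SVP. For the optimised saddle point, the calculation finds an 18.0 kcal/mol barrier at B3LYP-D3(BJ)/def2-SVP in the gas phase, in electronic energy, above the reactant at its lowest located minimum. The product, set against the reactant, comes out with a reaction energy of 0.2 kcal/mol at B3LYP-D3(BJ)/def2-SVP in the gas phase, in electronic energy, between the reactant and the product, each at its lowest located minimum.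

The single points begin with a change of basis set alone. B3LYP-D3(BJ)/6-31G(d) is the first of these levels. It yields a 16.9 kcal/mol barrier at B3LYP-D3(BJ)/6-31G(d)//B3LYP-D3(BJ)/def2-SVP in the gas phase, in electronic energy, above the reactant at its lowest located minimum. For the two ends of the step, the same single points yield a reaction energy of -2.9 kcal/mol at B3LYP-D3(BJ)/6-31G(d)//B3LYP-D3(BJ)/def2-SVP in the gas phase, in electronic energy, between the reactant and the product, each at its lowest located minimum. From B3LYP-D3(BJ)/def2-SVP to B3LYP-D3(BJ)/6-31G(d)//B3LYP-D3(BJ)/def2-SVP the barrier, counted from the reactant at its lowest located minimum, falls by 1.1 kcal/mol; both barriers are in electronic energy in the gas phase.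

The second basis set brings B3LYP-D3(BJ)/def2-TZVP. The saddle point now stands at a 13.2 kcal/mol barrier at B3LYP-D3(BJ)/def2-TZVP//B3LYP-D3(BJ)/def2-SVP in the gas phase, in electronic energy, above the reactant at its lowest located minimum. The two ends of the step are now separated by a reaction energy of -11.7 kcal/mol at B3LYP-D3(BJ)/def2-TZVP//B3LYP-D3(BJ)/def2-SVP in the gas phase, in electronic energy, between the reactant and the product, each at its lowest located minimum. From B3LYP-D3(BJ)/def2-SVP to B3LYP-D3(BJ)/def2-TZVP//B3LYP-D3(BJ)/def2-SVP the barrier, counted from the reactant at its lowest located minimum, falls by 4.8 kcal/mol; both barriers are in electronic energy in the gas phase.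

The remaining single points keep that basis set and change the functional. The calculation places the saddle point at a 15.3 kcal/mol barrier at PBE0-D3(BJ)/def2-TZVP//B3LYP-D3(BJ)/def2-SVP in the gas phase, in electronic energy, above the reactant at its lowest located minimum. For reactant and product, the corresponding result is a reaction energy of -13.1 kcal/mol at PBE0-D3(BJ)/def2-TZVP//B3LYP-D3(BJ)/def2-SVP in the gas phase, in electronic energy, between the reactant and the product, each at its lowest located minimum. From B3LYP-D3(BJ)/def2-SVP to PBE0-D3(BJ)/def2-TZVP//B3LYP-D3(BJ)/def2-SVP the barrier, counted from the reactant at its lowest located minimum, falls by 2.7 kcal/mol; both barriers are in electronic energy in the gas phase.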